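Question: how high is the barrier of the step that turns `[H]/[N:9]=[C:6](\C)[O:5][N:4]=C` into `C=NNC(C)=O`, and by how much does that number differ between the levels applied to it?

At the saddle point the reacting atoms N4, O5, C6 and N9 form a ring of four atoms. The drawn structures show what has to happen inside it. In the reactant, `[H]/[N:9]=[C:6](\C)[O:5][N:4]=C`, the carbon C6 carries a methyl group, the imine nitrogen N9 with its hydrogen, and the oxygen O5; O5 in turn is tied to N4, the nitrogen of the terminal methylene imine unit. In the product, `C=[N:4][NH:9][C:6](C)=[O:5]`, N4 sits on N9. The bond N4-N9 forms and the bond O5-N4 breaks. In the drawing, C6-O5 rises to a double bond and C6-N9 drops to a single bond. The group on N4 thus moves from oxygen to nitrogen across C6, and the hydrogen stays on N9 throughout.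

The saddle point and the minima on both sides of it were optimised at B3LYP-D3(BJ)/def2-SVP in the gas phase; each further level is a single point on those structures. A convention is needed at this stage: unless something else is named, an energy here is an electronic energy at B3LYP-D3(BJ)/def2-SVP in the gas phase, and a barrier is counted from the minimum at the reactant end of the path.

How high is the climb at the geometry's own level, and what do the two further levels give for it? In the calculation, the barrier in electronic energy above the minimum at the reactant end of the path in the gas phase, always with the saddle point and the minima on both sides as optimised at B3LYP-D3(BJ)/def2-SVP, comes to 42.7 kcal/mol at B3LYP-D3(BJ)/def2-SVP, 43.4 kcal/mol at B3LYP/def2-SVP and 54.0 kcal/mol at M06-2X/def2-TZVP.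

What does each level give for the energy between the two ends of the path? The geometry's own level yields a reaction energy in electronic energy between the minima at the two ends of the path at B3LYP-D3(BJ)/def2-SVP in the gas phase that comes to -32.5 kcal/mol. Leaving the dispersion term aside, one finds a reaction energy in electronic energy between the minima at the two ends of the path at B3LYP/def2-SVP//B3LYP-D3(BJ)/def2-SVP in the gas phase that comes to -31.8 kcal/mol. The third level returns a reaction energy in electronic energy between the minima at the two ends of the path at M06-2X/def2-TZVP//B3LYP-D3(BJ)/def2-SVP in the gas phase that comes to -28.9 kcal/mol.

Now the shifts of the barrier against the geometry's own level, in the same order. For the dispersion term, at B3LYP-D3(BJ)/def2-SVP, in electronic energy, the D3(BJ) dispersion term moves the barrier, counted from the minimum at the reactant end of the path, by 0.8 kcal/mol, which counts as about the same. For the third level, in electronic energy in the gas phase, the change from B3LYP-D3(BJ)/def2-SVP to M06-2X/def2-TZVP//B3LYP-D3(BJ)/def2-SVP raises the barrier, counted from the minimum at the reactant end of the path, by 11.3 kcal/mol.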